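Which of the two orientations in which the nitrile sulfide `COC(=O)C[C:1]#[N+:8][S-:5]` can add across the alkene `C/[CH:4]=[CH:9]/CC#N` has the lower barrier, and by how much?

Start with the drawn structures. In the nitrile sulfide, C1 carries a methylene group that leads on to the methyl ester. C1 is triple-bonded to N8, and N8 is bonded to S5. N8 bears the formal positive charge and S5 the formal negative one. The reacting ends of this unit are therefore C1 and S5. In the alkene, which is drawn trans, C4 carries a methyl group and C9 carries a cyanomethyl group, and each of the two alkene carbons also bears one hydrogen.

The fork lies in how these ends pair up. Path 1 joins C1 to C4 and S5 to C9: `COC(=O)C[C:1]#[N+:8][S-:5].C/[CH:4]=[CH:9]/CC#N>>COC(=O)C[C:1]1=[N:8][S:5][C@@H:9](CC#N)[C@@H:4]1C`. Path 2 joins C1 to C9 and S5 to C4: `COC(=O)C[C:1]#[N+:8][S-:5].C/[CH:4]=[CH:9]/CC#N>>COC(=O)C[C:1]1=[N:8][S:5][C@@H:4](C)[C@@H:9]1CC#N`. Each path forms two bonds. Each product is a five-membered ring. On both paths the drawn C1-N8 triple bond becomes a double bond, and C4-C9 drops to a single bond. In the ring of path 1 the methyl-bearing C4 stands beside C1 and the cyanomethyl-bearing C9 beside S5, and path 2 has these two swapped.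

From these structures one would expect only weak effects from two saturated carbon substituents. The forecaster reasoned that the carbon end of the dipole would make the shorter bond and feel its partner more acutely. It reasoned that the larger cyanomethyl group should go on the carbon that bonds to sulfur. The forecaster thought that the cyano group would pull density through the methylene and leave C9 slightly poorer in electrons than C4, but this ranking is probably mistaken, since such a pull tends to polarise the π bond towards C9 and leave C4 the poorer. The methyl group on C4 was thought to add a little donor character. The forecaster argued that the electrophilic dipole carbon C1 should pair with the supposedly richer C4. The forecaster expected that path 1 would have the lower barrier, and that the two barriers would lie close.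

Unless something else is named, an energy here is an electronic energy at ωB97M-V/def2-TZVP on geometries from B3LYP-D3(BJ)/def2-SVP in the gas phase, and a barrier is counted from the separated molecules. On the order of the two barriers, the blind forecast that path 1 would have the lower barrier holds: the barrier in electronic energy above the separated molecules at ωB97M-V/def2-TZVP//B3LYP-D3(BJ)/def2-SVP in the gas phase on path 2, 9.0 kcal/mol, is higher than that on path 1, 6.0 kcal/mol. The blind forecast of 1.5 kcal/mol for the gap by which path 1 would lie below the other, both barriers taken in electronic energy above the separated molecules at ωB97M-V/def2-TZVP//B3LYP-D3(BJ)/def2-SVP in the gas phase, came out 1.5 kcal/mol too small, which counts as a hit.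

Now to the transition states themselves. By bond order is meant the Wiberg bond order in the IAO basis, at B3LYP-D3(BJ)/def2-SVP. The optimised saddle point of path 1 has lengths of 2.21 Å for C1-C4 and 2.77 Å for S5-C9 at the transition state of path 1. C1-C4 has made 30% of its change in bond order, and S5-C9 has made 26% of its change in bond order. Path 2 shows lengths of 2.26 Å for C1-C9 and 2.74 Å for S5-C4 at the transition state of path 2. C1-C9 has made 29% of its change in bond order, and S5-C4 has made 27% of its change in bond order. At the transition state of path 2, C1-C9 and S5-C4 are about equally far along. As for the position along the reaction coordinate, the transition state is early in both paths.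

The answer to the question can now be stated: path 1 is favoured over path 2, of the paths computed, and the barrier in electronic energy above the separated molecules at ωB97M-V/def2-TZVP//B3LYP-D3(BJ)/def2-SVP in the gas phase of path 2 lies 3.0 kcal/mol above that of path 1.

Turning to the two ring products, the reaction energy in electronic energy between the separate, relaxed molecules of the two sides at ωB97M-V/def2-TZVP//B3LYP-D3(BJ)/def2-SVP in the gas phase on path 1, -55.3 kcal/mol, and that on path 2, -55.3 kcal/mol, are about the same. Where the barriers are read at the level of the geometries, the barrier in electronic energy above the separated molecules at B3LYP-D3(BJ)/def2-SVP in the gas phase on path 1, -0.2 kcal/mol, is lower than that on path 2, 2.4 kcal/mol.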